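`Cc1ccc([C@@:4]2(C)[CH2:6][CH:8]=[N:2]2)cc1>>Cc1ccc(/[C:4](C)=[N:2]\[CH:8]=[CH2:6])cc1`

`C[C@@:4]1(c2ccc([N+](=O)[O-])cc2)[CH2:6][CH:8]=[N:2]1>>C/[C:4](c1ccc([N+](=O)[O-])cc1)=[N:2]/[CH:8]=[CH2:6]`

The pair shown is made of two reactions of a single class: each time, from left to right as drawn, a four-electron ring opening of a 1-azetine.

The single change between the two structures is the group on C4: a 4-methylphenyl group in the 4-methylphenyl member, a 4-nitrophenyl group in the 4-nitrophenyl member. In each member the left-hand side is a four-membered ring of C4, C6, C8 and N2. C4 carries the aryl group and a methyl group, C6 is a methylene carbon, and C8, with one hydrogen, is double-bonded to N2. The right-hand side is an open chain running C6, C8, N2, C4, with a terminal methylene carbon at C6. The C6-C4 bond breaks, and the ring is gone. N2-C4 rises to a double bond, C6-C8 rises to a double bond, and C8-N2 drops to a single bond. On both sides the aryl group stands directly on C4, one of the atoms whose bonds change. The part of that group that differs, the methyl substituent of the 4-methylphenyl member and the nitro substituent of the 4-nitrophenyl member, lies further off, on the ring carbon para to the one attached to C4, on the left-hand and the right-hand side alike.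

Lower means further towards the negative; at 1.0 kcal/mol or less apart, two reaction energies are too close to call; the reaction energies compared are electronic ones, for the gas phase; the same structures, those optimised at B3LYP-D3(BJ)/def2-SVP, are used at both levels; either member's reaction energy is a difference between the reactant and the product, each at its lowest located minimum: right-hand side less left-hand side.

At M06-2X/def2-TZVP the reaction energy of the 4-methylphenyl member is -7.2 kcal/mol and that of the 4-nitrophenyl member -5.5 kcal/mol: the 4-methylphenyl member is lower in reaction energy by 1.7 kcal/mol.

The 4-methylphenyl member's reaction energy at ωB97M-V/def2-TZVP amounts to -4.8 kcal/mol, the 4-nitrophenyl member's to -3.2 kcal/mol; the 4-methylphenyl member's reaction energy is the lower of the two, by 1.6 kcal/mol.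

The difference, the 4-nitrophenyl member's reaction energy less the 4-methylphenyl member's, is what a formal exchange would cost or give: the 4-nitrophenyl member's reaction forwards together with the 4-methylphenyl member's backwards.

Between M06-2X/def2-TZVP and ωB97M-V/def2-TZVP the shifts in reaction energy are +2.4 kcal/mol for the 4-methylphenyl member, +2.3 kcal/mol for the 4-nitrophenyl member; the difference between the two changes by 0.1 kcal/mol, from +1.7 kcal/mol to +1.6 kcal/mol.

For this class the count runs over 399 pairs, which draw on 336 reactions: the median shift of a reaction energy is 2.1 kcal/mol in size, the median change of a difference 0.2 kcal/mol; eight in ten differences change by 0.6 kcal/mol or less; a lower member is named at M06-2X/def2-TZVP in 296 pairs; at ωB97M-V/def2-TZVP that member stays lower in 273, gives way in none, and the call is too close in 23; the pairs counted for the class include this pair.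

For one more pair from the class, take the difference at ωB97M-V/def2-TZVP to be its value at M06-2X/def2-TZVP: within 0.6 kcal/mol of that value eight times out of ten; the lower member stays the lower in 273 of 296 pairs that can be ranked; a difference changes by 0.2 kcal/mol in the median, a reaction energy on its own shifts by 2.1 kcal/mol: at least twice as much; agreement between the two settings is counted; the accuracy of either level is a separate matter.

Carried over unchanged, this pair's difference would be off by 0.1 kcal/mol, within the 0.6 kcal/mol allowed; the ranking is the same both times: the 4-methylphenyl member lies lower at M06-2X/def2-TZVP and at ωB97M-V/def2-TZVP.

How often such an estimate holds was counted on some computed cases of the class; for further cases it may hold less often.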